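`N#CC/[C:5]([CH2:3]C#N)=[O+:8]/[O-:9]`

A cyano group sits on C3 and a cyanomethyl group on C5 in the reaction `N#CC/[C:5]([CH2:3]C#N)=[O+:8]/[O-:9]>>N#CC/[C:5](=[CH:3]/C#N)[O:8][OH:9]`. As drawn, from left to right, this step is a 1,4-shift of a hydrogen from the syn alkyl group of a carbonyl oxide to its end oxygen. The reactant is a carbonyl oxide, with a double bond between C5 and O8, a formal positive charge on O8 and a formal negative charge on O9, the end oxygen. C3 is a methylene carbon between C5 and the cyano group, and H3 is one of its two hydrogens. As drawn, O9 stands cis to C3 across C5-O8. The product is a vinyl hydroperoxide, with O8 on C5 and O9 at the end of the chain. H3-O9 is the new bond, and H3-C3 is lost as H3 passes from C3 to O9. C3-C5 rises to a double bond, and C5-O8 drops to a single bond. Across the new double bond, the cyano group on C3 stands trans to the cyanomethyl group on C5. The product carries no formal charges. Reaction energies are differences between the reactant and the product, each at its lowest located minimum; the comparison is of electronic energies in the gas phase; the two levels differ in how the energy is computed, not in the structures: the geometries are those of B3LYP-D3(BJ)/def2-SVP. For this step the calculation gives a reaction energy of -28.8 kcal/mol at M06-2X/def2-TZVP and of -26.7 kcal/mol at ωB97M-V/def2-TZVP, a shift of +2.1 kcal/mol. In this class, with 62 steps counted, the median shift is +1.7 kcal/mol, with eight of ten between +1.3 kcal/mol and +2.2 kcal/mol; this step, one of those counted, lies inside that span. Given a further step of the class, the estimate of the reaction energy at ωB97M-V/def2-TZVP is the value at M06-2X/def2-TZVP plus 1.7 kcal/mol, give or take 0.5 kcal/mol (how far that span reaches from its median); such a margin covers the move from one level to the other and says nothing of the error left at the second. Worked on this step, -28.8 kcal/mol plus 1.7 kcal/mol makes -27.1 kcal/mol, where ωB97M-V/def2-TZVP gives -26.7 kcal/mol; the two values lie 0.4 kcal/mol apart, inside the margin.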